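Seeing `Br[C:2]([CH:1]=[CH2:5])=[CH2:7].COC(C[CH:4]=[O:3])OC>>COC(C[C@@H:4]1[CH2:7][C:2](Br)=[CH:1][CH2:5][O:3]1)OC`, the forecaster thought that this carbonyl group would be a poor match for a diene bearing just a halogen. As drawn, from left to right, this step is a hetero-Diels-Alder reaction of a diene with a heterodienophile. Partner A is `[CH2:5]=[CH:1][C:2](=[CH2:7])Br`, which bears C1, C2, C5 and C7, and partner B is `COC(C[CH:4]=[O:3])OC`, which bears O3 and C4. Two bonds form, C7-C4 and C5-O3, and they close a ring of six atoms. C2-C1 rises to a double bond that carries the bromine. C7-C2 and C1-C5 each drop to a single bond, and C4-O3 drops to a single bond as well. C4 carries one hydrogen and a side chain that ends in two methoxy groups. No catalyst or acid stands in the drawn reaction.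

The forecaster reasoned that the carbonyl group would therefore be only mildly activated. It argued that bringing two molecules into one cyclic arrangement would carry a large entropic cost. The bromine on C2 should pull electron density inductively and slow the reaction slightly. The forecaster concluded that these costs would all weigh on the free-energy barrier.

For the geometry, the forecaster reasoned that C4 would be the electrophilic end of the carbonyl group and C7 the more nucleophilic terminus of the diene. It expected the carbon-carbon bond to lead on that account. The forecaster argued that the more electronegative and less polarizable oxygen would keep its lone-pair character until the carbon-carbon bond was well along. C5-O3 should therefore be the longer of the two forming bonds at the transition state. The forecaster reasoned that the energy change of the whole step would be small, and it concluded that the transition state would be central.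

Turning to the calculation, the path runs in one stage. Its saddle point has a single imaginary frequency of 534i cm-1, and of the stretching of the two forming bonds in the imaginary mode, C7-C4 makes up 59%. The optimised structure shows C7-C4 measuring 2.08 Å at the transition state. The forecast of 2.05 Å for C7-C4 turned out 0.03 Å too short, which counts as a hit. The oxygen end of the ring has C5-O3 measuring 2.03 Å. The forecast of 2.20 Å for C5-O3 turned out 0.17 Å too long. The finished ring has C7-C4 measuring 1.53 Å at the product end of the path and C5-O3 measuring 1.41 Å.

For the question of how far the bonds have come, the bond orders are of Wiberg's kind, in the IAO basis and the charges are IAO charges, at B3LYP-D3(BJ)/def2-SVP. The saddle point carries a bond order of 0.45 for C7-C4 at the transition state and a bond order of 0.35 for C5-O3. Across the carbon frame of the diene the same structure holds a bond order of 1.38 for C2-C1, a bond order of 1.42 for C7-C2 and a bond order of 1.48 for C1-C5. The carbonyl unit shows a bond order of 1.45 for C4-O3. The two forming bonds have made 40% of their change in bond order on average. The blind forecast that the transition state would be central holds: the transition state is central.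

Charge crosses between the two molecules as well. In the computed structure, partner A has given up 0.18 e of charge at the transition state, and partner B has taken up 0.18 e of charge at the transition state.

Now the energy of the climb. Here the level is ωB97X-D/def2-TZVP//B3LYP-D3(BJ)/def2-SVP in the gas phase, energies are told in free energy (low modes after Grimme, 1 atm) and a barrier is measured from the separated molecules, save where something else is named. The transition state computed for this step is the exo one. The first item on the bill is 25.3 kcal/mol of electronic energy to distort partner A into its transition-state shape at B3LYP-D3(BJ)/def2-SVP in the gas phase. Next on the bill stands 13.9 kcal/mol of electronic energy to distort partner B into its transition-state shape at B3LYP-D3(BJ)/def2-SVP in the gas phase. Set against these is an electronic interaction energy of -18.4 kcal/mol between the two distorted partners at the transition state at B3LYP-D3(BJ)/def2-SVP in the gas phase. The computed electronic climb comes out as a 20.7 kcal/mol barrier above the separated molecules, in electronic energy at B3LYP-D3(BJ)/def2-SVP in the gas phase. The barrier, counted from the separated molecules, moves by 0.3 kcal/mol on the way from the gas phase into the SMD (solvation model based on density) continuum model of acetonitrile, at B3LYP-D3(BJ)/def2-SVP, in electronic energy: the two values count as about the same.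

How high, then, is the barrier? On the geometries optimised at B3LYP-D3(BJ)/def2-SVP, the saddle point's and those of the minima on both sides, the barrier in free energy (low modes after Grimme, 1 atm) above the separated molecules in the gas phase comes to 36.8 kcal/mol at B3LYP-D3(BJ)/def2-SVP, 39.5 kcal/mol at B3LYP-D3(BJ)/def2-TZVP, 38.4 kcal/mol at M06-2X/6-31G(d), 36.6 kcal/mol at PBE0-D3(BJ)/def2-TZVP and 42.4 kcal/mol at ωB97X-D/def2-TZVP. The blind forecast of 31.0 kcal/mol for the barrier in free energy (low modes after Grimme, 1 atm) above the separated molecules at ωB97X-D/def2-TZVP//B3LYP-D3(BJ)/def2-SVP in the gas phase turned out 11.4 kcal/mol too low.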